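`C[C:1]1=[C:3](F)[CH2:6][N:5]=[N:8][CH2:4]1>>C[C:1]([C:3](F)=[CH2:6])=[CH2:4].[N:5]#[N:8]`

`C[C:1]1=[C:3](c2ccc(F)cc2)[CH2:6][N:5]=[N:8][CH2:4]1>>C[C:1]([C:3](c1ccc(F)cc1)=[CH2:6])=[CH2:4].[N:5]#[N:8]`

Each of the two reactions drawn here, read from left to right, is a retro-Diels-Alder loss of dinitrogen from a 3,6-dihydropyridazine to a diene.

The single change between the two structures is the group on C3: the fluoro member carries a fluorine atom there, and the 4-fluorophenyl member carries a benzene ring joined to C3 through one ring carbon, with a fluorine atom on the ring carbon opposite. Everything else in the drawings is common to both members. Each reactant contains a six-membered ring of four carbon atoms and two nitrogen atoms. Going round that ring, C1 bears a methyl group and is double-bonded to C3; C3 is joined to the methylene carbon C6, and C6 to N5; N5 is double-bonded to N8; N8 is joined to the methylene carbon C4, and C4 is joined to C1. In both members two bonds break, C6-N5 and C4-N8. C6-C3 rises to a double bond, C1-C4 rises to a double bond, N8-N5 rises to a triple bond and C3-C1 drops to a single bond. The changed group sits on C3, which keeps all its neighbours and stands next to C6, an atom that loses its bond to N5. The products are dinitrogen, from N5 and N8, and a diene with methylene ends at C4 and C6, the methyl group on C1 and the changed group on C3.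

Both members' barriers are counted from the reactant at its lowest located minimum; which barrier is the lower is said only for gaps over 1.0 kcal/mol; every barrier below is computed at B3LYP-D3(BJ)/def2-SVP in the gas phase; both kinds of energy rest on the geometries computed at B3LYP-D3(BJ)/def2-SVP, and the harmonic frequencies are computed there too; the free energies are for 298.15 K, each molecule taken as an ideal gas at 1 atm. In electronic energy the calculation gives 10.7 kcal/mol for the fluoro member and 11.8 kcal/mol for the 4-fluorophenyl member; the gap is 1.1 kcal/mol, and the lower barrier is the fluoro member's. In free energy one finds a barrier of 8.1 kcal/mol for the fluoro member and of 9.8 kcal/mol for the 4-fluorophenyl member: the fluoro member has the lower barrier, by 1.7 kcal/mol. The barriers move by -2.6 kcal/mol for the fluoro member and by -2.0 kcal/mol for the 4-fluorophenyl member between electronic energy and free energy; the 4-fluorophenyl member's barrier less the fluoro member's makes a gap of +1.1 kcal/mol before the change and of +1.7 kcal/mol after, a move of 0.6 kcal/mol. For the 315 pairs counted in this class, which 253 reactions make up, a single barrier moves by a median of 1.8 kcal/mol, the gap of a pair by a median of 0.4 kcal/mol, signs left aside; eight of ten gaps stay within 0.7 kcal/mol; where the gap is called in electronic energy, in 144 pairs, the order holds in free energy in 120, turns in none and is too close to call in 24; this pair is among those counted. With a further pair of the class in view, the estimate of the gap in free energy is the gap in electronic energy, to within 0.7 kcal/mol in eight cases of ten; a single barrier is another matter: its median move, 1.8 kcal/mol, is at least twice the gap's, 0.4 kcal/mol; what is counted is what the change of the kind of energy does to a pair's gap, not the error of the harmonic treatment. This pair's gap moves by 0.6 kcal/mol, within the allowance of 0.7 kcal/mol; the pair's order holds: the fluoro member has the lower barrier in electronic energy and in free energy.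

How often such an estimate holds was counted on some computed cases of the class; for further cases it may hold less often.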